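How high is the barrier of the step `c1ccc([C:3]#[N+:7][S-:5])cc1.C[CH:1]=[CH2:9]>>C[C@H:1]1[C:3](c2ccccc2)=[N:7][S:5][CH2:9]1`, and how far does that barrier differ from one level of theory to another?

In the first molecule on the left, C3 carries a phenyl group and is drawn with a triple bond to N7, which bears the formal positive charge. N7 holds S5, the terminal atom, which bears the formal negative charge. In the second molecule, C1 carries a methyl group and C9 is the methylene end of the double bond. Two bonds form, C3-C1 and S5-C9. Each of them joins an end of the three-atom chain to one of the two alkene carbons. C1-C9 drops to a single bond, and C3-N7, drawn triple on the left, is drawn double on the right. The product `C[C@@H:1]1[CH2:9][S:5][N:7]=[C:3]1c1ccccc1` is a five-membered ring with no formal charges. The phenyl group stays on C3 and the methyl group stays on C1.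

The step drawn here, read from left to right, is a 1,3-dipolar cycloaddition of a nitrile sulfide to an alkene.

The saddle point of this step and the minima on both sides were optimised at B3LYP-D3(BJ)/def2-SVP in the gas phase. Every other level here is a single point on those geometries. What does each of these levels do to the barrier? What barrier stands at each level, and what reaction energy? Energies are given in electronic energy at B3LYP-D3(BJ)/def2-SVP in the gas phase and a barrier is counted from the separated molecules, unless something else is named.

Begin with ωB97X-D/def2-SVP, which shares its basis set with the geometry's own level. From B3LYP-D3(BJ)/def2-SVP to ωB97X-D/def2-SVP//B3LYP-D3(BJ)/def2-SVP the barrier, counted from the separated molecules, rises by 3.5 kcal/mol; both barriers are in electronic energy in the gas phase. Next, ωB97X-D/def2-TZVP changes the basis set of that single point. From B3LYP-D3(BJ)/def2-SVP to ωB97X-D/def2-TZVP//B3LYP-D3(BJ)/def2-SVP the barrier, counted from the separated molecules, rises by 5.9 kcal/mol; both barriers are in electronic energy in the gas phase. A third basis set comes in with ωB97X-D/6-311+G(d,p). From B3LYP-D3(BJ)/def2-SVP to ωB97X-D/6-311+G(d,p)//B3LYP-D3(BJ)/def2-SVP the barrier, counted from the separated molecules, rises by 5.0 kcal/mol; both barriers are in electronic energy in the gas phase.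

Now the barriers themselves, in the same order. The calculation starts from a 6.4 kcal/mol barrier above the separated molecules, in electronic energy at B3LYP-D3(BJ)/def2-SVP in the gas phase. The first single point carries a 9.9 kcal/mol barrier above the separated molecules, in electronic energy at ωB97X-D/def2-SVP//B3LYP-D3(BJ)/def2-SVP in the gas phase. Next comes a 12.3 kcal/mol barrier above the separated molecules, in electronic energy at ωB97X-D/def2-TZVP//B3LYP-D3(BJ)/def2-SVP in the gas phase. The last of the three single points yields an 11.4 kcal/mol barrier above the separated molecules, in electronic energy at ωB97X-D/6-311+G(d,p)//B3LYP-D3(BJ)/def2-SVP in the gas phase.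

The two ends of the step remain: the separate molecules on the left and the ring on the right. How do they lie to each other? The geometry's own level puts the step at a reaction energy of -43.6 kcal/mol between the separate, relaxed molecules of the two sides, in electronic energy at B3LYP-D3(BJ)/def2-SVP in the gas phase. The first single point has a reaction energy of -50.9 kcal/mol between the separate, relaxed molecules of the two sides, in electronic energy at ωB97X-D/def2-SVP//B3LYP-D3(BJ)/def2-SVP in the gas phase. The second has a reaction energy of -48.4 kcal/mol between the separate, relaxed molecules of the two sides, in electronic energy at ωB97X-D/def2-TZVP//B3LYP-D3(BJ)/def2-SVP in the gas phase. The third has a reaction energy of -48.8 kcal/mol between the separate, relaxed molecules of the two sides, in electronic energy at ωB97X-D/6-311+G(d,p)//B3LYP-D3(BJ)/def2-SVP in the gas phase.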